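I start with the drawing. `O=C(Nc1s[c:1]([CH3:4])[c:2](-[c:5]2[cH:6]cc(O)c[c:8]2[OH:7])[n:3]1)C1CCCCC1` I begin at the far end, at the saturated six-membered ring. It carries a carbonyl carbon. That carbon bears an amide nitrogen, and the nitrogen holds one hydrogen. I step from there onto a five-membered aromatic ring, a thiazole. The amide nitrogen sits on its carbon between sulfur and N3. I walk on around the ring to C2. From C2, the bond C2-C5 leads to a six-membered aromatic ring with two hydroxy groups. One of them sits on the carbon opposite C5. I have reached the moving part, and I leave the amide end behind.

The motion is the passage of two joined aromatic rings through a common plane. I check the atoms on each side of that bond. Next to the axis, C1 bears a methyl group, N3 is bare, C8 bears a hydroxy group and C6 bears a hydrogen. Each ring offers two different edges. Going through the plane brings C1 past C6 and N3 past C8.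

The drawing leaves several things open. How far from a common plane do the rings sit at the minima? Does the axis stretch during the passage? Does the angle at C2 open up? Which contacts get tightest on each edge? How much energy does the passage take? Does either end lie lower?

I need numbers now. The coordinates and energies stem from a neural network potential named OrbMol v2. I take the shape first. The twist of one ring against the other moves from about 30° through 0° at the saddle to about 30°. The dihedral angle C1-C2-C5-C8 measures 180° at the saddle point. C2-C5 is 1.47 Å before the turn, 1.48 Å in the transition structure and 1.47 Å after the turn. At the transition state the angle C1-C2-C5 comes to 129°; it is 127° before the turn and 127° after the turn.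

Now I turn to the two edges. Where C1 passes C6, the nearest approach is H4···H6 at 2.13 Å. On the edge where N3 faces C8, the closest contact at the transition state is N3···H7 at 1.71 Å.

I note where the numbers come from. The potential aims to copy ωB97M-V/def2-TZVPD. Now I go to the energies. The zero is the first minimum, with gas-phase electronic energy, where nothing else is named. The saddle point gives a barrier of 1.2 kcal/mol in electronic energy. The path started from one starting conformer. I add the thermal terms and get a free energy barrier of 2.1 kcal/mol at 298 K (low modes after Grimme).

Last, I compare the two ends. The end minus the start is 0.0 kcal/mol in electronic energy, too little to call one the lower. In free energy at 298 K, end minus start is 0.0 kcal/mol. One route stays open on my page. The passage with C1 facing C8 was not computed.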